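`CC(=O)[N:4]1[CH2:5][CH:6]=[C:7]1CC#N`

A: Start with the atoms that carry the change. N4 bears an acetyl group, and its carbonyl carbon is bonded directly to that nitrogen. C7 bears a cyanomethyl group, with the cyano group standing on the methylene of that side chain. C5 is a ring methylene, and C6 carries one hydrogen and is doubly bonded to C7. N4, C5, C6 and C7 make up a four-membered ring.

B: Write the step out, then.

A: Here it is: `CC(=O)[N:4]1[CH2:5][CH:6]=[C:7]1CC#N>>CC(=O)/[N:4]=[C:7](\CC#N)[CH:6]=[CH2:5]`

B: What changes between the two sides?

A: N4-C5 breaks, so the ring opens. N4-C7 rises to a double bond, C6-C5 rises to a double bond, and C7-C6 drops to a single bond. The acetyl group stays on N4 and the cyanomethyl group stays on C7, while C5 ends as a terminal methylene.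

The step drawn here, read from left to right, is a ring opening of N-acyl-2-azetines to N-acyl-1-azadienes.

B: Where do the structures of the path come from?

A: The saddle point and the minima on both sides were optimised at B3LYP-D3(BJ)/def2-SVP. Every other level is a single point on those geometries.

B: That leaves two open questions. How far does the barrier differ from level to level? And what reaction energy does each level give?

A: For the energies, here the level is B3LYP-D3(BJ)/def2-SVP in the gas phase, energies are told in electronic energy and a barrier is measured from the minimum at the reactant end of the path, save where something else is named.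

B: What does going to M06-2X/6-31G(d) do to the barrier of this ring opening?

A: In electronic energy in the gas phase, the change from B3LYP-D3(BJ)/def2-SVP to M06-2X/6-31G(d)//B3LYP-D3(BJ)/def2-SVP raises the barrier, counted from the minimum at the reactant end of the path, by 4.3 kcal/mol.

B: And going to PBE0-D3(BJ)/def2-SVP?

A: In electronic energy in the gas phase, the change from B3LYP-D3(BJ)/def2-SVP to PBE0-D3(BJ)/def2-SVP//B3LYP-D3(BJ)/def2-SVP raises the barrier, counted from the minimum at the reactant end of the path, by 4.7 kcal/mol.

B: And going to ωB97X-D/def2-SVP?

A: In electronic energy in the gas phase, the change from B3LYP-D3(BJ)/def2-SVP to ωB97X-D/def2-SVP//B3LYP-D3(BJ)/def2-SVP raises the barrier, counted from the minimum at the reactant end of the path, by 6.2 kcal/mol.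

B: Now the barriers themselves, in the same sequence.

A: For this saddle point, with the saddle point and the minima on both sides kept as optimised at B3LYP-D3(BJ)/def2-SVP, the barrier in electronic energy above the minimum at the reactant end of the path in the gas phase comes to 33.9 kcal/mol at B3LYP-D3(BJ)/def2-SVP, 38.2 kcal/mol at M06-2X/6-31G(d), 38.6 kcal/mol at PBE0-D3(BJ)/def2-SVP and 40.1 kcal/mol at ωB97X-D/def2-SVP.

B: And what separates the two ends of the path?

A: The calculation gives a -8.9 kcal/mol reaction energy between the minima at the two ends of the path, in electronic energy at B3LYP-D3(BJ)/def2-SVP in the gas phase. Next comes a -7.2 kcal/mol reaction energy between the minima at the two ends of the path, in electronic energy at M06-2X/6-31G(d)//B3LYP-D3(BJ)/def2-SVP in the gas phase. Then comes a -2.6 kcal/mol reaction energy between the minima at the two ends of the path, in electronic energy at PBE0-D3(BJ)/def2-SVP//B3LYP-D3(BJ)/def2-SVP in the gas phase. The remaining entry is a -3.8 kcal/mol reaction energy between the minima at the two ends of the path, in electronic energy at ωB97X-D/def2-SVP//B3LYP-D3(BJ)/def2-SVP in the gas phase.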